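I take the step as drawn: `F[C:12]1=[CH:7][CH2:8][CH2:13][CH:5]=[CH:1]1.N#C/[CH:10]=[CH:6]\C#N>>F[c:12]1[cH:7][cH:8][cH:13][cH:5][cH:1]1.N#C[CH2:10][CH2:6]C#N`. Two bonds must form, H8-C10 and H13-C6. Two must break, H8-C8 and C13-H13. So H8 moves from C8 to C10, and H13 moves from C13 to C6. C8 and C13 are neighbours in a six-membered ring that carries fluorine on C12. C10 and C6 each carry a cyano group. C10-C6 drops to a single bond. C8-C13 gains double-bond character.

The step drawn here, read from left to right, is a transfer of two hydrogens from a dihydroarene to an alkene, drawn as one step.

I fix the structures now. The saddle point and the minima on both sides were optimised at B3LYP-D3(BJ)/def2-SVP. Every other level is a single point on those structures. Two things stay open. How high is the barrier? How far does that number differ from level to level?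

Barriers are counted from the separated molecules; unless something else is named they are given in electronic energy, in the gas phase, at B3LYP-D3(BJ)/def2-SVP.

I begin with the level of the optimisation. The calculation gives a barrier of 20.5 kcal/mol in electronic energy above the separated molecules at B3LYP-D3(BJ)/def2-SVP in the gas phase. For the two sides of the step I note a -39.2 kcal/mol reaction energy in electronic energy between the separate, relaxed molecules of the two sides at B3LYP-D3(BJ)/def2-SVP in the gas phase.

What does B3LYP/def2-SVP give? I get a barrier of 27.0 kcal/mol in electronic energy above the separated molecules at B3LYP/def2-SVP//B3LYP-D3(BJ)/def2-SVP in the gas phase. The two sides stand at a -39.5 kcal/mol reaction energy in electronic energy between the separate, relaxed molecules of the two sides at B3LYP/def2-SVP//B3LYP-D3(BJ)/def2-SVP in the gas phase. As for the shift, going from B3LYP-D3(BJ)/def2-SVP to B3LYP/def2-SVP//B3LYP-D3(BJ)/def2-SVP, in electronic energy in the gas phase, raises the barrier, counted from the separated molecules, by 6.5 kcal/mol.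

I change the basis set next. The saddle point has a barrier of 29.3 kcal/mol in electronic energy above the separated molecules at B3LYP/6-31G(d)//B3LYP-D3(BJ)/def2-SVP in the gas phase. Across the step I note a -39.2 kcal/mol reaction energy in electronic energy between the separate, relaxed molecules of the two sides at B3LYP/6-31G(d)//B3LYP-D3(BJ)/def2-SVP in the gas phase. As for the shift, going from B3LYP-D3(BJ)/def2-SVP to B3LYP/6-31G(d)//B3LYP-D3(BJ)/def2-SVP, in electronic energy in the gas phase, raises the barrier, counted from the separated molecules, by 8.8 kcal/mol.

Now another functional. Here the saddle point has a barrier of 16.8 kcal/mol in electronic energy above the separated molecules at PBE0-D3(BJ)/def2-SVP//B3LYP-D3(BJ)/def2-SVP in the gas phase. The two sides stand at a -40.6 kcal/mol reaction energy in electronic energy between the separate, relaxed molecules of the two sides at PBE0-D3(BJ)/def2-SVP//B3LYP-D3(BJ)/def2-SVP in the gas phase. I write the shift beside it: going from B3LYP-D3(BJ)/def2-SVP to PBE0-D3(BJ)/def2-SVP//B3LYP-D3(BJ)/def2-SVP, in electronic energy in the gas phase, lowers the barrier, counted from the separated molecules, by 3.7 kcal/mol.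

Then a third functional. I get a barrier of 25.1 kcal/mol in electronic energy above the separated molecules at ωB97X-D/def2-SVP//B3LYP-D3(BJ)/def2-SVP in the gas phase. Across the step I note a -40.7 kcal/mol reaction energy in electronic energy between the separate, relaxed molecules of the two sides at ωB97X-D/def2-SVP//B3LYP-D3(BJ)/def2-SVP in the gas phase. For the shift, going from B3LYP-D3(BJ)/def2-SVP to ωB97X-D/def2-SVP//B3LYP-D3(BJ)/def2-SVP, in electronic energy in the gas phase, raises the barrier, counted from the separated molecules, by 4.6 kcal/mol.

One basis set remains to try with it. The saddle point has a barrier of 28.3 kcal/mol in electronic energy above the separated molecules at ωB97X-D/def2-TZVP//B3LYP-D3(BJ)/def2-SVP in the gas phase. The two sides stand at a -40.4 kcal/mol reaction energy in electronic energy between the separate, relaxed molecules of the two sides at ωB97X-D/def2-TZVP//B3LYP-D3(BJ)/def2-SVP in the gas phase. I close the list with the shift: going from B3LYP-D3(BJ)/def2-SVP to ωB97X-D/def2-TZVP//B3LYP-D3(BJ)/def2-SVP, in electronic energy in the gas phase, raises the barrier, counted from the separated molecules, by 7.8 kcal/mol.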